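What does the barrier of this methyl transfer from nitrogen to oxygen come to in two kinds of calculation, and what do I allow for on a next step of the same sort?

Start with the drawing, `[H]/N=C\[N@H+:7]([O-:8])[CH3:6]>>[H]/N=C\[NH:7][O:8][CH3:6]`, and with what sits on the reacting atoms: C6 is a methyl carbon bonded to N7, and N7 also carries one hydrogen, O8 and the carbon of an imine unit. This step is classed by the bonds that change in it: a carbon-oxygen bond forms and a carbon-nitrogen bond breaks; the other members are steps that start from one molecule, taken from a public data set and computed anew, that share this pattern. Membership goes by the changing bonds and by which of them share an atom, not by what else the molecule bears; the largest member has 10 non-hydrogen atoms.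

In the reactant, N7 has four neighbours and a formal positive charge, while O8 has N7 as its one neighbour and a formal negative charge. The two opposite charges stand on adjacent atoms of one neutral molecule. The imine carbon bears one hydrogen, and its double bond runs to a terminal nitrogen with one hydrogen of its own. The two changing bonds share C6: C6-N7 breaks and C6-O8 forms. In the product, O8 bears the methyl group through that new bond and keeps N7 as its second neighbour, N7 bears three neighbours, and both atoms are formally neutral.

Geometries from B3LYP-D3(BJ)/def2-SVP; on them electronic energies in the gas phase, barriers from the minimum at the reactant end of the path. At B3LYP/def2-SVP this step's barrier is 54.3 kcal/mol, at B3LYP-D3(BJ)/def2-SVP 54.8 kcal/mol: a move by +0.5 kcal/mol. Of its class 145 steps are computed alike: for them that move has a median of +0.8 kcal/mol, and eight of ten lie between +0.2 kcal/mol and +1.2 kcal/mol: this step lies inside that span. The barrier at B3LYP-D3(BJ)/def2-SVP of a next step computed alike is estimated by its barrier at B3LYP/def2-SVP with the class's median added, give or take 0.6 kcal/mol: in the class itself that held for eight of ten or more of the steps. With nothing added this step's barriers at B3LYP/def2-SVP and at B3LYP-D3(BJ)/def2-SVP lie 0.5 kcal/mol apart; once the median is added the distance is 0.3 kcal/mol (the sum: 55.1 kcal/mol): within the allowance. This step belongs to the 145 steps counted.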